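How high is the barrier of the step `CC(=O)/[CH:8]=[N+:5](\C)[CH2-:7].C/[CH:1]=[CH:6]\OC(F)(F)F>>CC(=O)[C@H:8]1[N:5](C)[CH2:7][C@@H:1](C)[C@H:6]1OC(F)(F)F`, and what does its transition state look like?

The forecaster could see the structures, the bonds that change, the level and the medium, and it could see no number of the calculation. The step drawn here, read from left to right, is a 1,3-dipolar cycloaddition of an azomethine ylide to an alkene. Partner A is `[CH2-:7]/[N+:5](C)=[CH:8]/C(C)=O`, which bears N5, C7 and C8, and partner B is `C/[CH:1]=[CH:6]\OC(F)(F)F`, which bears C1 and C6. The drawing of partner A shows a formal positive charge on N5, a formal negative charge on the methylene carbon C7, an acetyl group on C8 and a methyl group on N5. The drawing of partner B shows a methyl group on C1 and a trifluoromethoxy group on C6. Two bonds form, C8-C6 and C7-C1, and C6-C1 and N5-C8 drop to single bonds. The drawn product is a saturated five-membered ring with one nitrogen atom.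

From these drawings the forecaster reasoned that the acetyl group would pull electron density onto itself. It reasoned that the bare methylene end C7 would be the most nucleophilic site of partner A, which is probably mistaken, as the enolate-like C8 is usually the more nucleophilic end of such an ylide. On that premise it took C8 for the more electrophilic and delocalized end, though the more electrophilic end is probably the iminium-like C7. The forecaster thought that the oxygen lone pair of the trifluoromethoxy group would still donate, and that the trifluoromethyl group would weaken this donation. That donation should raise the electron density at C1. The forecaster concluded that C7 and C1 would be the natural pair, so the C7-C1 distance should be clearly shorter than the C8-C6 distance at the transition state, but its argument mistakenly matches two sites that it took to be electron-rich, whereas polarity pairs an electron-rich site with an electron-poor one. The forecaster argued that partner A would be a reactive species and that the addition should be facile for that reason. It judged that the alkene would be only mildly activated, and it expected a barrier for that reason. The forecaster reasoned that so reactive a partner and a strongly exothermic step should bring an early transition state, with both forming bonds still long.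

The optimised transition state carries a single imaginary frequency of 389i cm-1. The path has a single stage. C8-C6 makes up 34% of the stretching of the two forming bonds in the imaginary mode, and C7-C1 makes up 66% of the stretching of the two forming bonds in the imaginary mode.

The geometry of the saddle point comes next, one forming bond at a time. The optimised structure has C8-C6 measuring 2.42 Å at the transition state. The forecast of 2.42 Å for C8-C6 came out exactly right, which counts as a hit. On the other side of the forming ring stands C7-C1 measuring 2.26 Å. The forecast of 2.18 Å for C7-C1 came out 0.08 Å too short, which counts as a hit. Next on the path come C8-C6 measuring 1.55 Å at the product end of the path and C7-C1 measuring 1.57 Å.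

How far have the bonds come at the saddle point? The bond orders are of Wiberg's kind, in the IAO basis and the charges are IAO charges, at B3LYP-D3(BJ)/def2-SVP. The forming bonds carry a C8-C6 bond order of 0.26 at the transition state and a C7-C1 bond order of 0.34. Inside the partners, the calculation has a C6-C1 bond order of 1.55 and a C7-N5 bond order of 1.36. C8-C6 stands at 27% of its change in bond order, and C7-C1 stands at 34% of its change in bond order. On average the two forming bonds stand at 31% of their change in bond order, with a synchronicity of 0.87 at the transition state. The blind forecast that the transition state would be early holds: the saddle point is early.

Now the frontier orbitals of the separate partners. Partner A has the HOMO of partner A at -5.2 eV at B3LYP-D3(BJ)/def2-SVP and the LUMO of partner A at -1.5 eV at B3LYP-D3(BJ)/def2-SVP. Partner B has the HOMO of partner B at -7.0 eV at B3LYP-D3(BJ)/def2-SVP and the LUMO of partner B at 0.1 eV at B3LYP-D3(BJ)/def2-SVP. The gap from the HOMO of partner A to the LUMO of partner B at B3LYP-D3(BJ)/def2-SVP, 5.4 eV, and the gap from the HOMO of partner B to the LUMO of partner A at B3LYP-D3(BJ)/def2-SVP, 5.6 eV, are about the same. Between the partners, partner A has given up 0.12 e of charge at the transition state, and partner B has taken up 0.12 e of charge at the transition state.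

Now the energies. What follows is electronic energy at ωB97M-V/def2-TZVP on geometries from B3LYP-D3(BJ)/def2-SVP in the gas phase, with each barrier counted from the separated molecules, wherever nothing else is named. The transition state computed for this step is the endo one; the exo one lies lower in energy. The whole step comes with a -59.9 kcal/mol reaction energy in electronic energy between the separate, relaxed molecules of the two sides at ωB97M-V/def2-TZVP//B3LYP-D3(BJ)/def2-SVP in the gas phase. Reshaping each partner for the saddle point has its price: the electronic distortion energy of partner A at B3LYP-D3(BJ)/def2-SVP in the gas phase, 10.4 kcal/mol, and that of partner B, 10.2 kcal/mol, are about the same. Against this stands an electronic interaction energy of -18.3 kcal/mol between the two distorted partners at the transition state at B3LYP-D3(BJ)/def2-SVP in the gas phase. For the climb, the calculation has a 2.4 kcal/mol barrier in electronic energy above the separated molecules at B3LYP-D3(BJ)/def2-SVP in the gas phase. The height asked about is a 6.6 kcal/mol barrier in electronic energy above the separated molecules at ωB97M-V/def2-TZVP//B3LYP-D3(BJ)/def2-SVP in the gas phase. The blind forecast of 11.5 kcal/mol for the barrier in electronic energy above the separated molecules at ωB97M-V/def2-TZVP//B3LYP-D3(BJ)/def2-SVP in the gas phase came out 4.9 kcal/mol too high.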